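`C[Si](C)(C)O[C:2]1=[CH:1][C@@H:4](C)[S:5](=O)(=O)[CH2:8]1>>C[Si](C)(C)O[C:2](/[CH:1]=[CH:4]/C)=[CH2:8].O=[S:5]=O`

`C[C@@H:4]1[CH:1]=[C:2](C(F)(F)F)[CH2:8][S:5]1(=O)=O>>C/[CH:4]=[CH:1]/[C:2](C(F)(F)F)=[CH2:8].O=[S:5]=O`

Each of the two reactions drawn here, read from left to right, is a cheletropic loss of sulfur dioxide from a 3-sulfolene to a diene.

The trimethylsiloxy member and the trifluoromethyl member share one ring skeleton and one set of bond changes. Each reactant is a five-membered ring of one sulfur and four carbons, a cyclic sulfone with one carbon-carbon double bond. S5 carries two oxo oxygens and is bonded to C4 and C8. C4 is a stereocentre bearing a methyl group and is bonded to C1, C1 is double-bonded to C2, and C2 is bonded to the methylene carbon C8. In each reaction C4-S5 and C8-S5 break, and no bond forms between atoms that were unbonded. C4-C1 rises to a double bond, C2-C8 rises to a double bond, and C1-C2 drops to a single bond. The one group that is changed stands on C2: a trimethylsiloxy group, joined through its oxygen, in the trimethylsiloxy member, and a trifluoromethyl group, joined through its carbon, in the trifluoromethyl member. C2 itself loses no bond, and it is next to C8, which loses its bond to S5. The products are sulfur dioxide, which holds S5 and its two oxygens, and an open-chain diene with a methylene end at C8, the methyl group on C4 and the changed group still on C2.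

Two barriers that lie 1.0 kcal/mol or less apart count as too close to call; each structure is the one optimised at B3LYP-D3(BJ)/def2-SVP, whatever the level of its energy; both members' barriers are counted from the reactant at its lowest located minimum; the kind of energy and the medium stay the same throughout: electronic energy, in the gas phase.

For the trimethylsiloxy member the barrier at B3LYP-D3(BJ)/def2-SVP is 15.1 kcal/mol, for the trifluoromethyl member it is 20.1 kcal/mol: the trimethylsiloxy member has the lower barrier, by 5.0 kcal/mol.

At ωB97M-V/def2-TZVP one finds a barrier of 29.4 kcal/mol for the trimethylsiloxy member and of 33.3 kcal/mol for the trifluoromethyl member: the two lie 3.9 kcal/mol apart, and the trimethylsiloxy member has the lower barrier.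

From B3LYP-D3(BJ)/def2-SVP to ωB97M-V/def2-TZVP the trimethylsiloxy member's barrier moves by +14.3 kcal/mol and the trifluoromethyl member's by +13.2 kcal/mol; the gap between the two, counted as the trifluoromethyl member's barrier less the trimethylsiloxy member's, changes from +5.0 kcal/mol to +3.9 kcal/mol, by 1.1 kcal/mol.

Across 438 counted pairs of 294 reactions in this class, the median size of a barrier's move is 13.9 kcal/mol, that of a gap's move 0.6 kcal/mol; 1.2 kcal/mol or less is the move of eight gaps in ten; 266 of the pairs have a gap that is called at B3LYP-D3(BJ)/def2-SVP: at ωB97M-V/def2-TZVP the order is kept in 229 of these, turned round in none and too close to call in 37; this pair is one of those counted.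

With a further pair of the class in view, the gap at B3LYP-D3(BJ)/def2-SVP carries over to ωB97M-V/def2-TZVP as it is, within 1.2 kcal/mol in eight cases of ten; a single barrier is another matter: its median move, 13.9 kcal/mol, is at least twice the gap's, 0.6 kcal/mol; these numbers are on the change of level alone, not on how true either level is.

For this pair the gap's move is 1.1 kcal/mol: within the 1.2 kcal/mol that covers eight cases of ten; the order of the two holds, with the trimethylsiloxy member the lower at B3LYP-D3(BJ)/def2-SVP as at ωB97M-V/def2-TZVP.

How often such an estimate holds was counted on some computed cases of the class; for further cases it may hold less often.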